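The reactant of `O=[C:5]1[CH:1]=[C:2](OC(F)(F)F)[C@H:4]1F>>O=[C:5]=[CH:1]/[C:2](OC(F)(F)F)=[CH:4]\F` is a four-membered carbon ring. Its carbonyl oxygen stands on C5, one hydrogen on C1, the trifluoromethoxy group on C2, and a fluorine and a hydrogen on C4. The ring double bond joins C1 and C2, and C4 is the only ring atom with four single bonds. C5 and C4 are neighbours in the ring, so the fluorine sits on the atom next to the carbonyl carbon. C2 is bonded to both C1 and C4, so the trifluoromethoxy group sits on the atom shared by two of the bonds that change. On the right of the arrow the ring is gone: the chain runs from the oxygen through C5 and C1 to C2 and ends at C4, which keeps its fluorine and its hydrogen. One bond breaks, C5-C4. C5-C1 rises to a double bond. C2-C4 rises to a double bond. C1-C2 drops to a single bond. C5 keeps its oxygen and carries two double bonds on the right of the arrow, one to that oxygen and one to C1.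

As drawn, from left to right, this step is an electrocyclic ring opening of a cyclobutenone to a vinylketene.

From these structures the forecaster pictured C5 and C4 rotating in a conrotatory sense. The forecaster reasoned that the fluorine on C4 would lower the barrier relative to a plain cyclobutenone. It argued that the trifluoromethoxy group on C2 would stabilise the ring double bond slightly and would offer the transition state little stabilisation. That group should raise the barrier a little, and the forecaster judged this effect to be smaller than the fluorine effect. The forecaster expected a barrier somewhat below that of an unsubstituted cyclobutenone. The transition state should sit near the middle of the path. The forecaster expected a single concerted stage with no intermediate.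

The path can now be followed from the ring end towards the open chain. Two conventions come first. Unless something else is named, an energy here is an electronic energy at B3LYP-D3(BJ)/def2-SVP in the gas phase, and a barrier is counted from the minimum at the reactant end of the path. The charges are IAO charges and the bond orders are of Wiberg's kind, in the IAO basis.

The pair of atoms to watch is C5 and C4, the two ends of the bond that breaks. How far apart do they stand as the energy climbs towards its maximum? At 49% of the stretch of the path in which the bonds change the electronic energy at B3LYP-D3(BJ)/def2-SVP in the gas phase is 30.1 kcal/mol above the minimum at the reactant end of the path, with C5-C4 at 2.07 Å (bond order 0.45). The change in that bond can also be placed on the stretch as a whole. C5-C4 reaches half of its change at 47% of the stretch of the path in which the bonds change. And where on this stretch does the energy reach its maximum? The transition state lies at 55% of that stretch. How high is that saddle point? The calculation arrives at a barrier of 30.5 kcal/mol in electronic energy above the minimum at the reactant end of the path at B3LYP-D3(BJ)/def2-SVP in the gas phase. Beside it stands a barrier of 34.5 kcal/mol in electronic energy above the minimum at the reactant end of the path at ωB97M-V/def2-TZVP//B3LYP-D3(BJ)/def2-SVP in the gas phase. As to the height, the blind forecast of 27.0 kcal/mol for the barrier in electronic energy above the minimum at the reactant end of the path at B3LYP-D3(BJ)/def2-SVP in the gas phase lies 3.5 kcal/mol under the calculated value. For the place of the saddle point on the path, the blind forecast that the transition state would be central holds: judged by how far the bond changes have come, the transition state is central.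

Beyond the saddle point the interest returns to the breaking bond. What is left of C5-C4 where the stretch ends? At 100% of the stretch of the path in which the bonds change the electronic energy at B3LYP-D3(BJ)/def2-SVP in the gas phase is 17.3 kcal/mol above the minimum at the reactant end of the path, with C5-C4 at 2.51 Å (bond order 0.10). The point at 100% of that stretch is not the path's end: its energy stands 19.9 kcal/mol above the minimum at the product end of the path. The step has a reaction energy in electronic energy between the minima at the two ends of the path at B3LYP-D3(BJ)/def2-SVP in the gas phase that comes to -2.6 kcal/mol. The blind forecast that the path would run in one stage holds: the path runs in one stage.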